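Start with what you can read straight off the drawings. The tetrazine ring `C[c:11]1[n:9][n:1][cH:6][n:8][n:5]1` carries a methyl group on C11 and a hydrogen on C6. In the trifluoromethyl member the alkene is `[CH2:10]=[C:3](C)C(F)(F)F`: C10 is a bare methylene end, and C3 holds one methyl and one trifluoromethyl group. In the methyl member it is `[CH2:10]=[C:3](C)C`, with two methyl groups on C3 and the same methylene end at C10.

What has been changed? One group. It sits directly on C3, an atom that gains a bond: C11-C3 forms in this step, as does C6-C10.

What would you expect from the structures alone? The forecaster reasoned that the electron-poor ring would take electrons from the double bond. It argued that a better donor alkene would meet a lower barrier. The forecaster thought the two methyl groups on C3 would be mild donors. It reasoned that the trifluoromethyl group would pull density out of the double bond and leave a poorer donor. The forecaster argued that this group would also add trouble at the forming C11-C3 bond with its greater size. The forecaster concluded that the methyl member would have the clearly lower barrier.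

Unless something else is named, an energy here is an electronic energy at ωB97M-V/def2-TZVP on geometries from B3LYP-D3(BJ)/def2-SVP in the gas phase, and a barrier is counted from the separated molecules. The blind forecast that the methyl member would have the lower barrier holds: the barrier in electronic energy above the separated molecules at ωB97M-V/def2-TZVP//B3LYP-D3(BJ)/def2-SVP in the gas phase for the methyl member, 15.4 kcal/mol, is lower than that for the trifluoromethyl member, 18.9 kcal/mol. From one member to the other, in the calculation, the barrier in electronic energy above the separated molecules at ωB97M-V/def2-TZVP//B3LYP-D3(BJ)/def2-SVP in the gas phase of the trifluoromethyl member lies 3.5 kcal/mol above that of the methyl member. The blind forecast of 4.0 kcal/mol for the gap by which the methyl member would lie below the other, both barriers taken in electronic energy above the separated molecules at ωB97M-V/def2-TZVP//B3LYP-D3(BJ)/def2-SVP in the gas phase, came out 0.5 kcal/mol too large, which counts as a hit.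

Now look at each transition state. For what comes next, by bond order is meant the Wiberg bond order in the IAO basis, by charge the IAO charge, at B3LYP-D3(BJ)/def2-SVP. Begin at the atom that carries the change. How long is the new bond at C3, and how long is the other new bond? C11-C3 at the transition state of the trifluoromethyl member, 2.35 Å, is longer than C6-C10, 2.01 Å. C6-C10 at the transition state of the methyl member, 2.00 Å, is shorter than C11-C3, 2.38 Å. Measured by progress, at the transition state of the methyl member, C11-C3 is less advanced than C6-C10. Where on the path do the two saddle points sit? The transition state is early in both members. The two members are about the same in the C11-C3 distance, the C6-C10 distance, the charge on C11 and the charge on C6, all at the transition state.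

What charge sits on C3? The charge on C3 at the transition state of the trifluoromethyl member, -0.02 e, is more negative than that at the transition state of the methyl member, 0.07 e. And at C10, the methylene end? The trifluoromethyl member has a charge of -0.25 e on C10 at the transition state of the trifluoromethyl member, and the methyl member has a charge of -0.27 e on C10 at the transition state of the methyl member.

Where does the step end? The reaction energy in electronic energy between the separate, relaxed molecules of the two sides at ωB97M-V/def2-TZVP//B3LYP-D3(BJ)/def2-SVP in the gas phase for the methyl member, -23.6 kcal/mol, is lower than that for the trifluoromethyl member, -21.9 kcal/mol.

One more pair of barriers remains for you to set beside the first: the barrier in electronic energy above the separated molecules at B3LYP-D3(BJ)/def2-SVP in the gas phase for the methyl member, 10.6 kcal/mol, is lower than that for the trifluoromethyl member, 13.7 kcal/mol.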